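Take the bonds that have to be made in `N#CC[N:6]=[N+:3]=[N-:1].O=C[CH:5]=[CH2:2]>>N#CC[N:6]1[N:3]=[N:1][CH2:2][C@H:5]1C=O`: N6-C5 and N1-C2. As drawn, from left to right, this step is a 1,3-dipolar cycloaddition of an azide to an alkene.

What has to be broken? Nothing outright: no atom leaves either molecule, and every atom of both ends up in the one product. Two drawn double bonds give up their second bond: N6-N3 drops to a single bond, and C5-C2 drops to a single bond. N3-N1 is drawn as a double bond on both sides of the arrow.

What are the two molecules? On the left you have `N#CC[N:6]=[N+:3]=[N-:1]`, an azide: a chain of three nitrogens, N6, N3 and N1, with a positive formal charge on the middle atom N3 and a negative formal charge on the terminal atom N1. N6 carries a cyanomethyl group, a methylene joined to the cyano group. The other molecule is `[CH2:2]=[CH:5]C=O`, acrolein. C2 is a methylene end with two hydrogens, and C5 bears one hydrogen and the aldehyde group.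

Which end of the azide meets which carbon? As drawn, N6, the nitrogen with the cyanomethyl group, bonds to C5, the carbon with the aldehyde group, and the terminal N1 bonds to the methylene end C2. At the saddle point the reacting atoms form a ring of five atoms, and the aldehyde's carbonyl group is s-trans to the reacting C5-C2 double bond.

What do you get? A ring of five atoms, closed by the two new bonds, with both formal charges gone. C5 is now a stereocentre, bearing its hydrogen and the aldehyde group.

Gas phase, electronic energies, barriers from the separated molecules; the geometries come from B3LYP-D3(BJ)/def2-SVP. At B3LYP/def2-SVP this step's barrier is 17.2 kcal/mol, at B3LYP-D3(BJ)/def2-SVP 10.4 kcal/mol: a move by -6.8 kcal/mol. For that change the class's median is -7.8 kcal/mol over 443 steps computed alike; eight of ten lie between -9.4 kcal/mol and -6.3 kcal/mol; this step lies inside that span. A next step of this class computed alike: its barrier at B3LYP/def2-SVP plus the class's median, give or take 1.6 kcal/mol, is what to expect at B3LYP-D3(BJ)/def2-SVP: it held in eight of ten or more of these steps. For this step too the sum came within the allowance: 9.4 kcal/mol, 1.0 kcal/mol from its barrier at B3LYP-D3(BJ)/def2-SVP.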